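`FC(F)(F)[S@:2]([CH2:3][CH:5]=[CH2:4])=[O:9]>>FC(F)(F)[S:2][O:9][CH2:4][CH:5]=[CH2:3]`

`CC(C)(C)[S@:2]([CH2:3][CH:5]=[CH2:4])=[O:9]>>CC(C)(C)[S:2][O:9][CH2:4][CH:5]=[CH2:3]`

The two reactions shown share their class: either one, taken from left to right as drawn, is a [2,3]-sigmatropic rearrangement of an allylic sulfoxide or selenoxide (the Mislow-Evans type).

The trifluoromethyl member and the tert-butyl member share one working part: a three-carbon allyl chain, C3, C5 and C4, and a sulfur S2 carrying the oxygen O9. On the left-hand side of each reaction stands an allylic sulfoxide, with the chain tied to S2 through C3 and its double bond between C5 and C4. On the right-hand side, the chain is tied through C4 to O9, and O9 is tied to S2. The C4-O9 bond forms and the C3-S2 bond breaks. C5-C3 rises to a double bond, C4-C5 drops to a single bond, and S2-O9 drops to a single bond. The one group changed is the trifluoromethyl or tert-butyl group. On both sides it stands directly on S2, an atom whose bonds change.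

The same structures, those optimised at B3LYP-D3(BJ)/def2-SVP, are used at both levels; reaction energies are ranked with their signs, the more negative being the lower, and not ranked at 1.0 kcal/mol or less apart; the reaction energies compared are electronic ones, for the gas phase; a reaction energy is, for both members, the difference between the reactant and the product, each at its lowest located minimum, left-hand side subtracted from right-hand side.

At M06-2X/def2-TZVP the trifluoromethyl member shows a reaction energy of -6.3 kcal/mol, the tert-butyl member one of -1.5 kcal/mol; the trifluoromethyl member's reaction energy is the lower of the two, by 4.8 kcal/mol.

The reaction energies at ωB97M-V/def2-TZVP are -4.5 kcal/mol (the trifluoromethyl member) and 0.5 kcal/mol (the tert-butyl member), so that the trifluoromethyl member lies 5.0 kcal/mol lower.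

Run the tert-butyl member's reaction forwards and the trifluoromethyl member's backwards, on paper: the energy of that exchange is the tert-butyl member's reaction energy less the trifluoromethyl member's.

The trifluoromethyl member's reaction energy shifts by +1.8 kcal/mol between M06-2X/def2-TZVP and ωB97M-V/def2-TZVP; the tert-butyl member's shifts by +2.0 kcal/mol; with its sign, the difference is +4.8 kcal/mol before and +5.0 kcal/mol after the change, 0.2 kcal/mol apart.

The count for this class covers 155 pairs built from 130 reactions: this change of level shifts a reaction energy by 1.7 kcal/mol and the difference within a pair by 0.3 kcal/mol, median sizes; in eight pairs out of ten the difference changes by at most 0.5 kcal/mol; a lower member can be named at M06-2X/def2-TZVP in 96 pairs: at ωB97M-V/def2-TZVP the same member is lower in 83, the other in none, and the call is too close in 13; the pairs counted for the class include this pair.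

If a pair is a new one of this class, no correction is applied: the difference at M06-2X/def2-TZVP is taken over at ωB97M-V/def2-TZVP, and eight times out of ten that misses by 0.5 kcal/mol or less; the lower member stays the lower in 83 of 96 pairs that can be ranked; for a single reaction energy the median shift is 1.7 kcal/mol: at least twice a difference's 0.3 kcal/mol; agreement between the two settings is counted; the accuracy of either level is a separate matter.

This pair's own difference changes by 0.2 kcal/mol between the two settings, within the rule's 0.5 kcal/mol; the trifluoromethyl member stays the lower member, at M06-2X/def2-TZVP and at ωB97M-V/def2-TZVP.

How often such an estimate holds was counted on some computed cases of the class; for further cases it may hold less often.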